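Notes on one step, so I can find it again: `CC[C:6](C)=[C:4]=O.N#Cc1cccc([CH:7]=[O:3])c1>>CC[C@:6]1(C)[C:4](=O)[O:3][C@@H:7]1c1cccc(C#N)c1`.

C6 carries an ethyl group and a methyl group and is doubly bonded to C4. C4 also bears an outer oxygen, and that oxygen stays on C4 as the carbonyl oxygen of the product. C7 is an aldehyde carbon: it has one hydrogen, a double bond to O3, and a benzene ring with a cyano group meta to C7. Reading across the arrow, C6-C7 forms and C4-O3 forms, which makes two new bonds. C6-C4 drops to a single bond, and C7-O3 drops to a single bond. The drawn product has a four-membered ring made of C6, C4, O3 and C7, with the ethyl and methyl groups on C6 and the benzene ring on C7. Both C6 and C7 are drawn with a defined configuration.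

The step drawn here, read from left to right, is a [2+2] cycloaddition of a ketene with a carbonyl compound to a beta-lactone.

The saddle point and the minima on both sides were optimised at B3LYP-D3(BJ)/def2-SVP in the gas phase. Every other level in these notes is a single point on those geometries. How high is the saddle point above the separated molecules? By how much does that number differ at each other level, and in which direction? What energy separates the two sides of the step?

For these notes, what follows is electronic energy at B3LYP-D3(BJ)/def2-SVP in the gas phase wherever nothing else is named, with each barrier counted from the separated molecules.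

The shifts come first, one level at a time. To begin with, going from B3LYP-D3(BJ)/def2-SVP to B3LYP/6-31G(d)//B3LYP-D3(BJ)/def2-SVP, in electronic energy in the gas phase, raises the barrier, counted from the separated molecules, by 7.9 kcal/mol. Keeping the basis set of the geometry's own level, going from B3LYP-D3(BJ)/def2-SVP to B3LYP/def2-SVP//B3LYP-D3(BJ)/def2-SVP, in electronic energy in the gas phase, raises the barrier, counted from the separated molecules, by 9.0 kcal/mol. A change of basis set alone is the next case: going from B3LYP-D3(BJ)/def2-SVP to B3LYP-D3(BJ)/def2-TZVP//B3LYP-D3(BJ)/def2-SVP, in electronic energy in the gas phase, raises the barrier, counted from the separated molecules, by 3.8 kcal/mol. A change of functional alone comes next: going from B3LYP-D3(BJ)/def2-SVP to PBE0-D3(BJ)/def2-SVP//B3LYP-D3(BJ)/def2-SVP, in electronic energy in the gas phase, lowers the barrier, counted from the separated molecules, by 1.8 kcal/mol. The final case changes both: going from B3LYP-D3(BJ)/def2-SVP to PBE0-D3(BJ)/def2-TZVP//B3LYP-D3(BJ)/def2-SVP, in electronic energy in the gas phase, moves the barrier, counted from the separated molecules, by 0.8 kcal/mol, which counts as about the same.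

Now the barriers themselves, in that order of levels, with the geometry's own level in front. On the geometries optimised at B3LYP-D3(BJ)/def2-SVP, the saddle point's and those of the minima on both sides, the barrier in electronic energy above the separated molecules in the gas phase comes to 19.5 kcal/mol at B3LYP-D3(BJ)/def2-SVP, 27.3 kcal/mol at B3LYP/6-31G(d), 28.4 kcal/mol at B3LYP/def2-SVP, 23.2 kcal/mol at B3LYP-D3(BJ)/def2-TZVP, 17.6 kcal/mol at PBE0-D3(BJ)/def2-SVP and 20.2 kcal/mol at PBE0-D3(BJ)/def2-TZVP.

Last question: what separates the two sides of the step? The calculation starts from a reaction energy of -32.5 kcal/mol in electronic energy between the separate, relaxed molecules of the two sides at B3LYP-D3(BJ)/def2-SVP in the gas phase. Next to it stands a reaction energy of -24.7 kcal/mol in electronic energy between the separate, relaxed molecules of the two sides at B3LYP/6-31G(d)//B3LYP-D3(BJ)/def2-SVP in the gas phase. Then comes a reaction energy of -24.5 kcal/mol in electronic energy between the separate, relaxed molecules of the two sides at B3LYP/def2-SVP//B3LYP-D3(BJ)/def2-SVP in the gas phase. My notes continue with a reaction energy of -26.2 kcal/mol in electronic energy between the separate, relaxed molecules of the two sides at B3LYP-D3(BJ)/def2-TZVP//B3LYP-D3(BJ)/def2-SVP in the gas phase. The next entry is a reaction energy of -40.8 kcal/mol in electronic energy between the separate, relaxed molecules of the two sides at PBE0-D3(BJ)/def2-SVP//B3LYP-D3(BJ)/def2-SVP in the gas phase. The closing entry is a reaction energy of -35.9 kcal/mol in electronic energy between the separate, relaxed molecules of the two sides at PBE0-D3(BJ)/def2-TZVP//B3LYP-D3(BJ)/def2-SVP in the gas phase.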